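Look at the molecule as drawn before you think about any energy: `C[C:1](=O)[C:6](=O)C[C:7](=O)[NH2:4]`. C1 is a ketone carbon that carries a methyl group and is bonded to C6. C6 is a second ketone carbon, and on its other side sits a methylene group. That methylene leads to C7, the carbonyl carbon of a primary amide, and N4 is the nitrogen of that amide. What has to happen? Read it from the whole equation, `C[C:1](=O)[C:6](=O)C[C:7](=O)[NH2:4]>>O=[C:6]1C[C:7]1=O.C[C:1](=O)[NH2:4]`. C6-C1 breaks and C7-N4 breaks. C1-N4 forms and C6-C7 forms. The products are `O=C1CC1=O`, a ring of three carbons with two carbonyl groups, and `CC(N)=O`, in which the nitrogen now sits on the acetyl carbon. The four reacting atoms make a ring of four atoms at the transition state.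

What would you expect from the drawing alone? A forecaster who saw only the structures mistook the amide nitrogen, which is a poor nucleophile because its lone pair is delocalised into the carbonyl group, for the one good nucleophile in the molecule. It thought that C1-N4 should therefore start to change before C6-C7 does. The forecaster pictured the nitrogen committing to C1, and it reasoned that C6-C1 could then lengthen and hand electron density to C6. The closure onto C7 and the departure of nitrogen from C7 were expected to come afterwards. The forecaster concluded that there would be a single transition state on a path that falls into two stages. It judged the small dione ring to be a very unfavourable product, so it expected a late transition state. With four bonds to reorganise in one go, the forecaster guessed a very high barrier.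

Now walk along the path with me. Two conventions come first: bond orders are Wiberg bond orders in the IAO basis, and the level is B3LYP-D3(BJ)/def2-SVP in the gas phase and the energies are given in electronic energy, unless something else is named; a barrier is counted from the minimum at the reactant end of the path.

Where is the top of the path, and how do the four bonds stand there? Keep your eye on all four edges of the ring at once: 58% into the stretch of the path in which the bonds change, the electronic energy at B3LYP-D3(BJ)/def2-SVP in the gas phase stands at 92.0 kcal/mol above the minimum at the reactant end of the path; C6-C7 is 1.72 Å long (bond order 0.55), C1-N4 is 1.54 Å long (0.79), C6-C1 is 2.30 Å long (0.18), C7-N4 is 1.58 Å long (0.72). For the climb itself the calculation gives a barrier of 92.0 kcal/mol in electronic energy above the minimum at the reactant end of the path at B3LYP-D3(BJ)/def2-SVP in the gas phase. A second functional on the same geometry yields a barrier of 93.7 kcal/mol in electronic energy above the minimum at the reactant end of the path at ωB97M-V/def2-TZVP//B3LYP-D3(BJ)/def2-SVP in the gas phase. On the height, then, the blind forecast of 55.0 kcal/mol for the barrier in electronic energy above the minimum at the reactant end of the path at B3LYP-D3(BJ)/def2-SVP in the gas phase lies 37.0 kcal/mol under the calculated value.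

How about the place of that summit among the bond changes? The blind forecast that the transition state would be late holds: judged by how far the bond changes have come, the transition state is late.

Next, ask how the two bonds at C1 relate to each other, the one to C6 and the one to N4. In the computed path, along the path C6-C1 and C1-N4 change together. As to the sequence of the two new bonds, the blind forecast that C1-N4 would change before C6-C7 along the path has the numbers leaning in its favour: they put C1-N4 ahead at the transition state, though not by enough on every measure for a firm call. Concerning the overall form of the path, the forecast that the path would run in two stages does not hold: the path runs in one stage.

What is left to look at beyond the summit? Go to the product end and check the three-membered ring, the new amide and the energy there: 99% into the stretch of the path in which the bonds change, the electronic energy at B3LYP-D3(BJ)/def2-SVP in the gas phase stands at 70.1 kcal/mol above the minimum at the reactant end of the path; C6-C7 is 1.48 Å long (bond order 0.92), C1-N4 is 1.39 Å long (1.14), C6-C1 is 2.75 Å long (0.01), C7-N4 is 2.31 Å long (0.11).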